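`CCC(=O)/[CH:7]=[CH:5]\C.C1CC1[C:2](=[O:10])[O:9][OH:1]>>CCC(=O)[C@H:7]1[C@@H:5](C)[O:1]1.C1CC1[C:2]([OH:10])=[O:9]`

`C/[CH:5]=[CH:7]\CO.C1CC1[C:2](=[O:10])[O:9][OH:1]>>C[C@H:5]1[C@@H:7](CO)[O:1]1.C1CC1[C:2]([OH:10])=[O:9]`

One class holds both reactions shown: taken from left to right as drawn, either one is an epoxidation of an alkene by a peracid (the Prilezhaev reaction).

The propanoyl member and the hydroxymethyl member share one peracid on the left-hand side, and its cyclopropyl ring is bonded to the carbonyl carbon C2. In this peracid, C2 carries the carbonyl oxygen O10 and the peroxy oxygen O9; O9 is bonded to O1, and O1 carries H1. Its partner in each member is an alkene with the double bond C5-C7 and a methyl group on C5. The right-hand side of each member holds an epoxide and cyclopropanecarboxylic acid. An epoxide is a three-membered ring of two carbons and one oxygen. Here that ring consists of C5, C7 and O1, with C5-O1 and C7-O1 as new bonds. H1-O10 forms, while O1-H1 and O1-O9 break. C5-C7 and C2-O10 each drop to a single bond, and O9-C2 rises to a double bond. One group is changed: C7 bears a propanoyl group in the propanoyl member and a hydroxymethyl group in the hydroxymethyl member. On the left-hand side this group stands on the alkene carbon C7, on the right-hand side on the epoxide carbon C7. The propanoyl group is joined to C7 through its carbonyl carbon, the hydroxymethyl group through its methylene carbon, and the oxygen of each group is bonded to that carbon.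

One definition serves both members: right-hand side less left-hand side, taken between the separate, relaxed molecules of the two sides; two reaction energies within 1.0 kcal/mol of each other are too close to call; otherwise the more negative one is named as the lower; at neither level is a structure relaxed again: reactants and products stand as optimised at B3LYP-D3(BJ)/def2-SVP; the four reaction energies are electronic energies, computed for the gas phase. For the reaction energy at B3LYP-D3(BJ)/def2-SVP the calculation returns -46.0 kcal/mol for the propanoyl member and -53.1 kcal/mol for the hydroxymethyl member; the two differ by 7.1 kcal/mol, with the hydroxymethyl member the lower. The propanoyl member's reaction energy at B3LYP-D3(BJ)/def2-TZVP amounts to -44.3 kcal/mol, the hydroxymethyl member's to -49.6 kcal/mol: the hydroxymethyl member is lower in reaction energy by 5.3 kcal/mol. The difference, the hydroxymethyl member's reaction energy less the propanoyl member's, is what a formal exchange would cost or give: the hydroxymethyl member's reaction forwards together with the propanoyl member's backwards. As the level changes, the propanoyl member's reaction energy shifts by +1.7 kcal/mol, the hydroxymethyl member's by +3.5 kcal/mol: the difference goes from -7.1 kcal/mol to -5.3 kcal/mol, a change of 1.8 kcal/mol. The count for this class covers 756 pairs built from 492 reactions: signs aside, the median is 2.8 kcal/mol for a reaction energy's shift and 0.2 kcal/mol for a difference's change, and 0.5 kcal/mol bounds the change in eight pairs out of ten; a lower member is named at B3LYP-D3(BJ)/def2-SVP in 418 pairs; at B3LYP-D3(BJ)/def2-TZVP that member stays lower in 401, gives way in none, and the call is too close in 17; this pair was itself counted for the class. Given a further pair from this class, the difference at B3LYP-D3(BJ)/def2-SVP is kept as the estimate at B3LYP-D3(BJ)/def2-TZVP, with 0.5 kcal/mol either way covering eight cases out of ten; the lower member stays the lower in 401 of 418 pairs that can be ranked; a difference changes by 0.2 kcal/mol in the median, a reaction energy on its own shifts by 2.8 kcal/mol: at least twice as much; what is measured is the change of level, not the error of either level. Carried over unchanged, this pair's difference would be off by 1.8 kcal/mol, outside the 0.5 kcal/mol allowed; the hydroxymethyl member stays the lower member, at B3LYP-D3(BJ)/def2-SVP and at B3LYP-D3(BJ)/def2-TZVP.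

How often such an estimate holds was counted on some computed cases of the class; for further cases it may hold less often.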